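Start with what is drawn. The hydrogen member is the diene `C/C=C\C=C(N)N`, and the whole step reads `C/[CH:2]=[CH:7]\[CH:5]=[C:8](N)N>>C[CH:2]1[C:8](N)(N)[CH:5]=[CH:7]1`. C2 carries a methyl group, C8 carries two amino groups, and C7 and C5 lie between them. The new bond C8-C2 forms, the C2-C7 double bond drops to a single bond, and a four-membered carbocycle results. In the amino member, `C/[CH:2]=[CH:7]\[C:5](N)=[C:8](N)N>>C[CH:2]1[C:8](N)(N)[C:5](N)=[CH:7]1`, the hydrogen on C5 is replaced by a third amino group. C5 is the direct neighbour of C8, one of the two atoms that become bonded. C5 itself keeps its neighbours and only trades its double bond from one side to the other.

The forecaster reasoned that three nitrogen groups on the C8-C5 double bond would compete for the same pi system and would press on one another. It reasoned that this would make the amino reactant uncomfortable relative to the parent. The forecaster expected the discomfort to vanish as C8 becomes tetrahedral. It pictured the amino group on C5 then feeding an isolated new double bond to C7 as a plain enamine. The forecaster concluded that the extra group would raise the reactant more than the transition state, and that the closure of the amino member would ask for less energy. The forecaster judged that the effect should stay moderate, given that the group is internal.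

For every energy that comes now, the level is ωB97M-V/def2-TZVP//B3LYP-D3(BJ)/def2-SVP in the gas phase and the energies are given in electronic energy, unless something else is named; a barrier is counted from the minimum at the reactant end of the path. On the order of the two barriers, the blind forecast that the amino member would have the lower barrier holds: the barrier in electronic energy above the minimum at the reactant end of the path at ωB97M-V/def2-TZVP//B3LYP-D3(BJ)/def2-SVP in the gas phase for the hydrogen member, 50.9 kcal/mol, is higher than that for the amino member, 46.3 kcal/mol. In the calculation the barrier in electronic energy above the minimum at the reactant end of the path at ωB97M-V/def2-TZVP//B3LYP-D3(BJ)/def2-SVP in the gas phase of the amino member lies 4.6 kcal/mol below that of the hydrogen member. The blind forecast of 3.5 kcal/mol for the gap by which the amino member would lie below the other, both barriers taken in electronic energy above the minimum at the reactant end of the path at ωB97M-V/def2-TZVP//B3LYP-D3(BJ)/def2-SVP in the gas phase, came out 1.1 kcal/mol too small, which counts as a hit.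

Now the two transition states, each with its reacting atoms in a ring of four. For the bookkeeping of bonds, bond orders are Wiberg bond orders in the IAO basis, at B3LYP-D3(BJ)/def2-SVP. The bond to ask about is C8-C2, which has C8 at one end, next to the changed position: the share of its change in bond order that C8-C2 has made at the transition state of the hydrogen member, 44%, and that at the transition state of the amino member, 44%, are about the same. As to the place of the saddle point on the path, the transition state is central in both members.

Where does each step end? At the product side the reaction energy in electronic energy between the minima at the two ends of the path at ωB97M-V/def2-TZVP//B3LYP-D3(BJ)/def2-SVP in the gas phase for the amino member, 8.8 kcal/mol, is lower than that for the hydrogen member, 15.8 kcal/mol.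

The geometries come from a simpler method, and its own energies can be set alongside. The optimisation method yields a barrier for the hydrogen member of 49.8 kcal/mol in electronic energy above the minimum at the reactant end of the path at B3LYP-D3(BJ)/def2-SVP in the gas phase. The same method yields a barrier for the amino member of 44.6 kcal/mol in electronic energy above the minimum at the reactant end of the path at B3LYP-D3(BJ)/def2-SVP in the gas phase.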